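Start with the groups as you see them drawn in `C[CH2:8][CH:5](O)[NH:6][N:1]=O`. C5 carries a hydroxyl group and one hydrogen, and it is bonded to two further atoms, the methylene carbon C8 and the nitrogen N6. C8 and its methyl group make up an ethyl group on C5. N6 carries one hydrogen and is bonded to N1, and N1 bears a doubly bonded oxygen: that end of the chain is a nitroso group. Now you can write the whole step as drawn: `C[CH2:8][CH:5](O)[NH:6][N:1]=O>>[H]/[N:6]=[CH:5]/O.C[CH2:8][N:1]=O`. Its class: steps of two public data sets, computed anew, in which bonds between the same elements form, break and change their order in the same pattern.

Which bonds change? You can count them from the labels. Two bonds break, C5-C8 and N6-N1. One new bond forms, C8-N1. The bond C5-N6 rises to a double bond. So one open-chain molecule gives two fragments, and you can see that the ethyl group has changed partners, from C5 to the nitroso nitrogen. What about the remaining groups? Look for the hydroxyl oxygen, the oxygen on N1, the methyl carbon and the hydrogens on C5 and N6 in the list of changes, and you will find none of them there. And the reacting atoms themselves? At the saddle point, C5, N6, N1 and C8 form a ring of four atoms. What do you get at the product end? One product is `[H]/[N:6]=[CH:5]/O`, where the new double bond joins C5 and N6, with C5 bearing its hydroxyl group and hydrogen, and N6 its hydrogen. The other is `C[CH2:8][N:1]=O`, where N1 now bears the ethyl group in place of N6.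

Both barriers are electronic energies in the gas phase, counted from the minimum at the reactant end of the path, on geometries from B3LYP-D3(BJ)/def2-SVP. 79.3 kcal/mol at M06-2X/def2-TZVP, 78.4 kcal/mol at ωB97M-V/def2-TZVP: this step's barrier moves by -0.9 kcal/mol between the two. Over 48 steps of the class, computed alike, that change has a median of -1.0 kcal/mol; its middle eight tenths run from -1.9 kcal/mol to 0.0 kcal/mol: this step lies inside that span. For a next step of this class computed alike: add the class's median to the barrier at M06-2X/def2-TZVP and allow for 1.0 kcal/mol: in eight of ten or more of these steps the sum lay that near the barrier at ωB97M-V/def2-TZVP. For this step the sum is 78.3 kcal/mol and the barrier at ωB97M-V/def2-TZVP 78.4 kcal/mol: 0.1 kcal/mol apart, within the allowance; with nothing added the two barriers lie 0.9 kcal/mol apart; this step is itself among the 48 steps counted.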